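The cationic carbon of `C=C[C+](C=C)OC(C)=O` carries three groups: an acetoxy group, bound through its oxygen, and two vinyl groups. In the labelled form `CC(=O)O[C+]([CH:6]=[CH2:5])[CH:3]=[CH2:1]`, C3 and C6 stand directly on the cationic carbon, and C1 and C5 are the methylene ends of the two vinyl groups. The product `CC(=O)OC1=[CH:3][CH2:1][CH2:5][CH+:6]1` is a cation with a five-membered ring, and the acetoxy group stays on the carbon that was the cationic centre. That carbon now has a double bond to C3, and the formal positive charge stands on C6. Side by side, the two drawings call for one new carbon-carbon bond: C5-C1 forms and closes the ring. C3-C1 drops to a single bond, and C5-C6 drops to a single bond in the same step.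

The saddle point of this closure and the minima on both sides were optimised at B3LYP-D3(BJ)/def2-SVP in gas phase; every other level is a single point on those geometries. How high is the barrier, how large is the reaction energy, and how far do these two numbers differ from level to level? Unless something else is named, an energy here is an electronic energy at B3LYP-D3(BJ)/def2-SVP in the gas phase, and a barrier is counted from the reactant at its lowest located minimum. For the ring closure, the calculation gives a barrier of 14.0 kcal/mol in electronic energy above the reactant at its lowest located minimum at B3LYP-D3(BJ)/def2-SVP in the gas phase. The closure comes with a -9.5 kcal/mol reaction energy in electronic energy between the separate, relaxed molecules of the two sides at B3LYP-D3(BJ)/def2-SVP in the gas phase.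

Two single points share one part of the name of the geometry's own level: one keeps its basis set, and the other keeps its functional. The one with the same basis set yields a barrier of 15.0 kcal/mol in electronic energy above the reactant at its lowest located minimum at B3LYP/def2-SVP//B3LYP-D3(BJ)/def2-SVP in the gas phase. Its reaction energy is a -9.2 kcal/mol reaction energy in electronic energy between the separate, relaxed molecules of the two sides at B3LYP/def2-SVP//B3LYP-D3(BJ)/def2-SVP in the gas phase. The one with the other basis set yields a barrier of 13.0 kcal/mol in electronic energy above the reactant at its lowest located minimum at B3LYP-D3(BJ)/6-31G(d)//B3LYP-D3(BJ)/def2-SVP in the gas phase. For the closure it has a -9.9 kcal/mol reaction energy in electronic energy between the separate, relaxed molecules of the two sides at B3LYP-D3(BJ)/6-31G(d)//B3LYP-D3(BJ)/def2-SVP in the gas phase.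

That second basis set also serves a different functional, which yields a barrier of 12.5 kcal/mol in electronic energy above the reactant at its lowest located minimum at M06-2X/6-31G(d)//B3LYP-D3(BJ)/def2-SVP in the gas phase. The ring closure there carries a -12.1 kcal/mol reaction energy in electronic energy between the separate, relaxed molecules of the two sides at M06-2X/6-31G(d)//B3LYP-D3(BJ)/def2-SVP in the gas phase. Set against B3LYP-D3(BJ)/def2-SVP, M06-2X/6-31G(d)//B3LYP-D3(BJ)/def2-SVP lowers the barrier, counted from the reactant at its lowest located minimum, by 1.5 kcal/mol, both in electronic energy in the gas phase.

Two levels remain, and they share a third basis set. One of them yields a barrier of 13.0 kcal/mol in electronic energy above the reactant at its lowest located minimum at ωB97X-D/def2-TZVP//B3LYP-D3(BJ)/def2-SVP in the gas phase. Its reaction energy is a -13.6 kcal/mol reaction energy in electronic energy between the separate, relaxed molecules of the two sides at ωB97X-D/def2-TZVP//B3LYP-D3(BJ)/def2-SVP in the gas phase. Set against B3LYP-D3(BJ)/def2-SVP, ωB97X-D/def2-TZVP//B3LYP-D3(BJ)/def2-SVP moves the barrier, counted from the reactant at its lowest located minimum, by 1.0 kcal/mol, which counts as about the same, both in electronic energy in the gas phase. The other yields a barrier of 12.2 kcal/mol in electronic energy above the reactant at its lowest located minimum at ωB97M-V/def2-TZVP//B3LYP-D3(BJ)/def2-SVP in the gas phase. The closure there comes with a -12.8 kcal/mol reaction energy in electronic energy between the separate, relaxed molecules of the two sides at ωB97M-V/def2-TZVP//B3LYP-D3(BJ)/def2-SVP in the gas phase. Set against B3LYP-D3(BJ)/def2-SVP, ωB97M-V/def2-TZVP//B3LYP-D3(BJ)/def2-SVP lowers the barrier, counted from the reactant at its lowest located minimum, by 1.7 kcal/mol, both in electronic energy in the gas phase.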